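On seeing `C([NH2+:11][C@:1]([C@@H]1[C@]2(C1)C(=O)N[C@H](C2)c1ccc(cc1)OCc1c2ccccc2nc(c1)C)(OCC(F)(F)F)[O-:7])CC.c1c[nH:5][c:6](=[O:9])cc1>>FC(CO[C@@:1]([C@H]1C[C@@]21C(=O)N[C@@H](c1ccc(OCc3c4ccccc4nc(C)c3)cc1)C2)([NH:11]CCC)[OH:7])(F)F.[n:5]1[c:6](cccc1)[OH:9]` the forecaster thought of the pyridone as a shuttle working at both ends. As drawn, the step is a proton relay via 2-pyridone that turns a zwitterionic tetrahedral adduct into the neutral one.

The drawing fixes what has to be explained. In the substrate N11 carries H11 and a positive charge, while O7 on C1 carries a negative charge. In the pyridone H5 is bonded to N5, and O9 is double-bonded to C6. In the products O7 bears the former H5 and O9 bears the former H11. Two bonds form, O7-H5 and H11-O9, and two break, N11-H11 and N5-H5.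

The forecaster reasoned that charge separation in the zwitterion would be very costly in the gas phase. It argued that the trifluoroethoxy group on C1 should tame the oxyanion slightly, but that O7 would remain a very strong base. The reactants were expected to lie tightly bound and primed for transfer. The forecaster concluded that neutralising the two charges would release a great deal of energy. It inferred its figure for the barrier from that release.

For the geometry, the forecaster reasoned that the oxyanion should pull H5 strongly, since this proton had the largest driving force. It thought N5-H5 fairly acidic as well. H5 was expected to sit mainly on O7 at the transition state. H11 was expected to remain mainly on N11. The forecaster pictured O9 drawing H11 closer as the ring nitrogen lost its proton and O9 gained negative charge. It expected an H11-O9 distance short of full transfer.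

A neural network potential named OrbMol v2 gave both geometries and energies. Gas-phase electronic energy is meant, measured from the reactant-side minimum; at the reactant end the molecules lie together as one complex.

The calculation finds a barrier of 4.7 kcal/mol. The blind forecast of 3.0 kcal/mol for the barrier lay 1.7 kcal/mol too low. Beside that stands a reaction energy that comes to -4.8 kcal/mol between the minima at either end, the products staying together as one complex. The start is one located arrangement of the partners, in one conformer, which need not be the lowest.

The bonds themselves come next. Here bond orders are Wiberg values, by GFN2-xTB. For H5 the computed saddle point shows a bond order of 0.48 for O7-H5 at the saddle point beside a bond order of 0.39 for N5-H5. For H11 the corresponding pair is a bond order of 0.25 for H11-O9 and a bond order of 0.63 for N11-H11. The two bonds to the heavy atoms appear with a bond order of 1.12 for C1-O7 and a bond order of 1.37 for O9-C6.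

Distances complete the account. Around the proton H5 the computed geometry has N5-H5 at 1.05 Å at the path's reactant end. Next come an N5-H5 distance of 1.32 Å in the transition structure and an O7-H5 distance of 1.17 Å in the transition state. The guess of 1.12 Å for O7-H5 lay 0.05 Å too short. The third distance for this proton is an O7-H5 distance of 0.99 Å in the path's last minimum.

For the proton H11 the computed geometry has an N11-H11 separation of 1.05 Å at the start of the path. Next comes an N11-H11 distance of 1.14 Å at the saddle point. N11-H11 in the transition state, 1.14 Å, is shorter than N5-H5, 1.32 Å. On O9 the calculation gives H11-O9 measuring 1.00 Å at the product end. The contact between the same two atoms at the transition state comes to an H11-O9 distance of 1.40 Å in the transition structure. The forecast of 1.40 Å for H11-O9 proved right to the printed digit. The potential was trained to match ωB97M-V in def2-TZVPD. One shift fitted to DFT on related steps lowered the energy of the saddle point by three tenths of a kcal/mol. Electronic energies hold no zero-point energy, and a hydrogen moves in this step.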